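Let us start with what the forecaster has on the board and what it lacks. It has the drawn ester `CC(C)(C)[CH2:5][CH2:7][O:6][CH:9]=[O:4]`, the two products `[CH2:7]=[CH:5]C(C)(C)C` and `[O:6]=[CH:9][OH:4]`, and the list of bonds that change. It has no geometry and no energy. We can read the drawing ourselves. C5 carries the tert-butyl group and the hydrogen H5. C7 is the methylene carbon next to it, and it is tied to the alkoxy oxygen O6. O6 sits on the formyl carbon C9, which bears the carbonyl oxygen O4. Going round, H5, C5, C7, O6, C9 and O4 make a ring of six atoms once H5 reaches O4. H5-O4 forms, H5-C5 breaks, C7-O6 breaks, C5-C7 and O6-C9 rise to double bonds, and C9-O4 drops to a single bond.

Now the forecast. The forecaster pictured a cyclic elimination in which O4 reaches back for H5 while C7-O6 stretches. It reasoned that the tert-butyl group on C5 should weaken H5-C5 a touch, so that the barrier should come out somewhat under that of a plain ethyl chain. The forecaster thought that the small formyl hydrogen on C9 would leave O4 a reasonably good acceptor for the proton. It argued that eliminations of this kind would still be costly because the carbon-oxygen bond should be largely gone before the hydrogen has crossed over. On the geometry, the forecaster expected C7-O6 to be well extended and H5 to sit between C5 and O4 with H5-C5 stretched. It judged that both bonds would be roughly midway in their change, so that the transition state should lie centrally on the path.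

We turn to the optimised structures and begin with the hydrogen. The reactant has H5-C5 measuring 1.10 Å at the reactant end of the path, and the saddle point has H5-C5 measuring 1.31 Å at the transition state. The forecast of 1.35 Å for H5-C5 is 0.04 Å longer than the calculated value and counts as a hit. On the other side of H5 we find H5-O4 measuring 1.33 Å, against H5-O4 measuring 0.99 Å at the product end of the path.

Next the carbon-oxygen bond. It starts with C7-O6 measuring 1.44 Å at the reactant end of the path, and the saddle point shows C7-O6 measuring 2.04 Å at the transition state. As to this distance, the forecast of 2.05 Å for C7-O6 is 0.01 Å longer than the calculated value and counts as a hit. The four atoms that must line up for the elimination give an angle H5-C5-C7-O6 of 11° at the transition state.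

How far has each bond come? A word on terms: by bond order is meant the Wiberg bond order in the IAO basis, by charge the IAO charge, at B3LYP-D3(BJ)/def2-SVP. In the calculation H5-O4 stands at 44% of its change in bond order at the transition state, and H5-C5 stands at 52% of its change in bond order. For the third bond, C7-O6 stands at 62% of its change in bond order. Across the set, on average the three forming and breaking bonds stand at 53% of their change in bond order. Also, the path runs in one stage. On where the saddle point lies, the blind forecast that the transition state would be central holds: this is a central transition state.

Now we need the height, and for that a convention: barriers are counted from the reactant at its lowest located minimum; unless something else is named they are given in electronic energy, in the gas phase, at ωB97X-D/def2-TZVP//B3LYP-D3(BJ)/def2-SVP. We look at the thermochemistry of the step and find a reaction energy of 17.0 kcal/mol in electronic energy between the separate, relaxed molecules of the two sides at ωB97X-D/def2-TZVP//B3LYP-D3(BJ)/def2-SVP in the gas phase. A continuum around the molecule is also tried: going from the gas phase to the SMD (solvation model based on density) continuum model of acetonitrile at B3LYP-D3(BJ)/def2-SVP, in electronic energy, moves the barrier, counted from the reactant at its lowest located minimum, by 0.4 kcal/mol, which counts as about the same. At the geometry's own level we get a 47.9 kcal/mol barrier in electronic energy above the reactant at its lowest located minimum at B3LYP-D3(BJ)/def2-SVP in the gas phase. The climb we actually asked about comes out as a 51.8 kcal/mol barrier in electronic energy above the reactant at its lowest located minimum at ωB97X-D/def2-TZVP//B3LYP-D3(BJ)/def2-SVP in the gas phase. The blind forecast of 44.0 kcal/mol for the barrier in electronic energy above the reactant at its lowest located minimum at ωB97X-D/def2-TZVP//B3LYP-D3(BJ)/def2-SVP in the gas phase lies 7.8 kcal/mol under the calculated value.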